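In the reactant `C=C/[CH:2]=[C:6](/[O:1]C)[NH2:5]` the carbon C6 carries two heteroatom groups, the methoxy oxygen O1 and the amino nitrogen N5, and it is joined by a double bond to C2. C2 bears one hydrogen and a vinyl group, so the reactant is drawn as a conjugated chain of four carbons with both heteroatoms at one end. In the product `C=C[CH:2]([O:1]C)[C-:6]=[NH2+:5]` the methoxy group stands on C2, which is now a saturated carbon between the vinyl group and C6. C6 keeps only two neighbours and is drawn with a negative formal charge, N5 with a positive one. The step is thus a shift of the methoxy group from one carbon to its neighbour. The bond C2-O1 forms and the bond C6-O1 breaks. As drawn, C6-C2 drops to a single bond and C6-N5 rises to a double bond. At the saddle point O1, C2 and C6 form a ring of three atoms, and the bond to N5 changes outside that ring. The whole change reads `C=C/[CH:2]=[C:6](/[O:1]C)[NH2:5]>>C=C[CH:2]([O:1]C)[C-:6]=[NH2+:5]`.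

The saddle point and the minima on both sides were optimised at B3LYP-D3(BJ)/def2-SVP; each other level enters as a single-point energy on those structures. How high is the barrier of this shift, and how does the number depend on the level that evaluates it? The convention comes first: barriers are counted from the minimum at the reactant end of the path; unless something else is named they are given in electronic energy, in the gas phase, at B3LYP-D3(BJ)/def2-SVP.

The shifts are taken in the order of the levels' names. The dispersion term is treated by itself: at B3LYP-D3(BJ)/def2-SVP, in electronic energy, the D3(BJ) dispersion term moves the barrier, counted from the minimum at the reactant end of the path, by 0.1 kcal/mol, which counts as about the same. For the change of level, set against B3LYP-D3(BJ)/def2-SVP, ωB97M-V/def2-TZVP//B3LYP-D3(BJ)/def2-SVP moves the barrier, counted from the minimum at the reactant end of the path, by 0.6 kcal/mol, which counts as about the same, both in electronic energy in the gas phase.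

The reaction energies have their own paragraph. With the geometry's own level the calculation finds a 50.3 kcal/mol reaction energy in electronic energy between the minima at the two ends of the path at B3LYP-D3(BJ)/def2-SVP in the gas phase. Leaving the dispersion term out yields a 50.2 kcal/mol reaction energy in electronic energy between the minima at the two ends of the path at B3LYP/def2-SVP//B3LYP-D3(BJ)/def2-SVP in the gas phase. The third level returns a 45.3 kcal/mol reaction energy in electronic energy between the minima at the two ends of the path at ωB97M-V/def2-TZVP//B3LYP-D3(BJ)/def2-SVP in the gas phase.

As for the barriers themselves, keeping the structures of the saddle point and of the minima on both sides as B3LYP-D3(BJ)/def2-SVP gave them, the barrier in electronic energy above the minimum at the reactant end of the path in the gas phase is 94.5 kcal/mol at B3LYP-D3(BJ)/def2-SVP, 94.4 kcal/mol at B3LYP/def2-SVP and 93.9 kcal/mol at ωB97M-V/def2-TZVP.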